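`[S:8](CC(Nc1ccc(cc1Cl)-c1ccc(cc1)CC(=O)O)=O)[c:10]1ccc[cH:6][c:5]1-[c:3]1[cH:1]cc(C)c[c:4]1[Cl:9]`

A: A pair of benzene rings, joined by the single bond C5-C3, sits at the head of this molecule: `[S:8](CC(Nc1ccc(cc1Cl)-c1ccc(cc1)CC(=O)O)=O)[c:10]1ccc[cH:6][c:5]1-[c:3]1[cH:1]cc(C)c[c:4]1[Cl:9]`

B: The ring of C3 carries a methyl group. The ring of C5 carries a chain that leaves through S8 and a methylene group to an amide, whose nitrogen holds a chlorinated benzene ring; that ring bears a further benzene ring with an acetic acid group.

A: The motion is a turn around the bond that joins two aromatic rings, through the plane.

B: Around C5-C3, C6 bears a hydrogen, C10 bears a sulfur substituent, C1 bears a hydrogen and C4 bears a chlorine.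

A: Take the blind forecast first.

B: The forecaster saw only the drawing and the motion. It took the chlorine and the sulfur as the large groups and kept them apart at the start, with the rings steeply turned, a little short of perpendicular, as weak conjugation and some attraction between the sulfur side and the facing ring trimmed the angle. It judged this passage the gentler of the pair, as the large groups stayed on opposite sides and never met, though each still had to pass a hydrogen at the same moment. It pictured the central bond stretching, the bonds to chlorine and sulfur splaying outward and the rings puckering. It reckoned the sulfur chain could swing out of the ring plane and relieve part of the load, while the remote amide and acid tail stayed a spectator. Weighing those contacts against regained conjugation, it settled on a modest barrier.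

A: Now the calculation. Energies and coordinates come from the neural network potential OrbMol v2.

B: At the top C10 faces C1 and C6 faces C4. The twist about C5-C3 goes from about 65° at the outset to 7° at the top and to about 70° at the finish.

A: On the twist at the start the forecaster gave 68°, which is about 3° too wide. The dihedral angle C10-C5-C3-C4 is -173° at the top.

B: Now the contacts. On the edge where C10 faces C1, the closest contact at the top is S8···H1 at 2.27 Å. At the top, where C6 meets C4, H6···Cl9 is down to 2.23 Å.

A: Turn to the joining bond. At the top C5-C3 stands at 1.51 Å; it is 1.49 Å at the outset and 1.49 Å at the finish. At the outset the angle C10-C5-C3 is 123°, at the top 127°, at the finish 123°.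

B: Numbers mean gas-phase electronic energy, measured from the starting form.

A: The calculation finds a barrier of 19.6 kcal/mol.

B: The path was followed from a single initial conformer.

A: For the barrier the forecast was 8.5 kcal/mol, 11.1 kcal/mol too low.

B: The potential imitates ωB97M-V in def2-TZVPD.

A: End minus start comes to 0.2 kcal/mol, and the two count as level.

B: The passage with C10 facing C4 was not computed.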